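A methoxy group and an amino group sit on neighbouring carbons in `C[O:7][C@H:4](C)[C@@H:2](N)[CH2:3]N>>C[O:7][C@@H:2](N)[C@H:4](C)[CH2:3]N`. A carbon-carbon bond forms, a carbon-oxygen bond forms, a carbon-carbon bond breaks and a carbon-oxygen bond breaks: this step and the other members of its class, steps that start from one molecule, taken from two public data sets and computed anew, share this pattern of bonds. Of a structure only the changing bonds, and which of them have an atom in common, decide on membership; 10 non-hydrogen atoms is the largest member's size.

The reactant is an open, straight chain of four carbons with no formal charge. C4 bears the methoxy oxygen O7, a methyl group and one hydrogen. C2, next to it, bears an amino group and one hydrogen. C3 is a methylene carbon joined to C2, with the second amino group on it. C2 and C4 are both stereocentres as drawn, in the reactant and in the product. Four bonds change among four atoms. C2-C3 breaks and C4-C3 forms, which hands the methylene carbon from C2 to C4. C4-O7 breaks and C2-O7 forms in the same step, which hands the methoxy group from C4 to C2. At the saddle point C2, C3, C4 and O7 form a ring of four atoms. The product is a branched chain. C2 now bears the methoxy oxygen and the amino group on one carbon, with one hydrogen. C4 now bears the methyl group, one hydrogen and the methylene carbon C3 with its amino group.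

In this class one molecule passes through the saddle point; level, geometries and harmonic frequencies: B3LYP-D3(BJ)/def2-SVP; an ideal gas, 298.15 K, 1 atm; barriers count from the minimum at the reactant end of the path. A Gibbs free energy of activation adds to the electronic barrier the changes in zero-point energy, thermal enthalpy and, times minus the temperature, entropy. This step has an electronic barrier of 77.3 kcal/mol; in free energy it stands at 71.1 kcal/mol: a correction of -6.2 kcal/mol. One molecule keeps its translation and nearly all its rotation: the entropy term alone comes to -1.8 kcal/mol. In the 92 steps counted for this class the median correction is -4.9 kcal/mol, four in five from -6.5 kcal/mol to -2.4 kcal/mol; this step's correction lies inside that range. Taking 4.9 kcal/mol off the electronic barrier of each of these steps gave the one in free energy to within 2.5 kcal/mol in at least four cases in five: the margin to keep. For this step the median correction gives 72.4 kcal/mol, the computed barrier 71.1 kcal/mol: a gap of 1.3 kcal/mol, inside the margin. B3LYP-D3(BJ)/def2-SVP puts this step's electronic barrier too low: on the same geometries ωB97M-V/def2-TZVP gives 85.7 kcal/mol.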